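`[CH:6]#[N+:9][NH-:3].Brc1ccc([C:8]#[CH:5])cc1>>Brc1ccc(-[c:8]2[nH:3][n:9][cH:6][cH:5]2)cc1`

`[CH:6]#[N+:9][NH-:3].Fc1c(F)c(F)c([C:8]#[CH:5])c(F)c1F>>Fc1c(F)c(F)c(-[c:8]2[nH:3][n:9][cH:6][cH:5]2)c(F)c1F`

Taken from left to right as drawn, each of the two reactions is a 1,3-dipolar cycloaddition of a nitrile imine to an alkyne.

The single change from the 4-bromophenyl member to the pentafluorophenyl member is the group on C8: in the 4-bromophenyl member it is a phenyl ring with one bromine atom opposite the bond to C8, and in the pentafluorophenyl member a phenyl ring with fluorine on each of the five remaining ring carbons. The left-hand side of each reaction holds two molecules. One is the chain C6, N9, N3, with a triple bond C6-N9, a positive formal charge on N9 and a negative formal charge on N3. The other is the alkyne with its triple bond C5-C8, a hydrogen on C5 and the changed group on C8. The right-hand side of each reaction is one molecule, with a five-membered ring that runs C8, N3, N9, C6, C5 and back to C8. This ring contains two bonds absent from the left-hand side: C6-C5 and N3-C8. The triple bonds C6-N9 and C5-C8 are gone, and each of these atom pairs remains joined as a bond of the ring. The formal charges on N9 and N3 are gone too. The changed group sits directly on an atom whose bonds change, C8, on both sides: on the left-hand side on a carbon of the triple bond, on the right-hand side on the ring carbon between N3 and C5.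

Either member's reaction energy is a difference between the separate, relaxed molecules of the two sides: right-hand side less left-hand side; lower means further towards the negative; at 1.0 kcal/mol or less apart, two reaction energies are too close to call; structures are not part of the comparison: reactants and products are those optimised at B3LYP-D3(BJ)/def2-SVP for both levels; the four reaction energies are electronic energies, computed for the gas phase.

At B3LYP-D3(BJ)/def2-SVP the reaction energy of the 4-bromophenyl member is -110.3 kcal/mol and that of the pentafluorophenyl member -112.6 kcal/mol, so that the pentafluorophenyl member lies 2.3 kcal/mol lower.

The 4-bromophenyl member's reaction energy at B3LYP-D3(BJ)/def2-TZVP amounts to -102.2 kcal/mol, the pentafluorophenyl member's to -103.7 kcal/mol; the pentafluorophenyl member's reaction energy is the lower of the two, by 1.5 kcal/mol.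

The pentafluorophenyl member's reaction energy less the 4-bromophenyl member's equals the energy of an exchange on paper, in which the pentafluorophenyl member's reaction runs forwards and the 4-bromophenyl member's backwards.

From B3LYP-D3(BJ)/def2-SVP to B3LYP-D3(BJ)/def2-TZVP, +8.1 kcal/mol is the shift of the 4-bromophenyl member's reaction energy and +8.9 kcal/mol that of the pentafluorophenyl member's; the difference was -2.3 kcal/mol and becomes -1.5 kcal/mol: a change of 0.8 kcal/mol.

For 190 counted pairs from 199 reactions of the class, the median sizes are 8.5 kcal/mol for the shift of a reaction energy and 0.5 kcal/mol for the change of a difference; in eight pairs out of ten the change stays at 0.8 kcal/mol or less; of 136 pairs with a lower member at B3LYP-D3(BJ)/def2-SVP, that member is still the lower at B3LYP-D3(BJ)/def2-TZVP in 128, the other one in none, and the call is too close in 8; this pair was itself counted for the class.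

On a further pair from this class, the difference at B3LYP-D3(BJ)/def2-SVP serves as the estimate at B3LYP-D3(BJ)/def2-TZVP, to within 0.8 kcal/mol eight times out of ten; the lower member stays the lower in 128 of 136 pairs that can be ranked; one reaction energy alone shifts by 8.5 kcal/mol in the median, at least double the 0.5 kcal/mol of a difference; the counts compare one setting with the other and give no verdict on either level.

This pair's own difference changes by 0.8 kcal/mol between the two settings, within the rule's 0.8 kcal/mol; the pentafluorophenyl member stays the lower member, at B3LYP-D3(BJ)/def2-SVP and at B3LYP-D3(BJ)/def2-TZVP.

How often such an estimate holds was counted on some computed cases of the class; for further cases it may hold less often.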